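How high is the barrier of this step, and what does its transition state look like?

Let us begin with what the forecaster could see, and what not. It had the drawn structures and the list of bonds that change, and it had no number from the calculation. You can stand where it stood, for here is the step as drawn: `CC(C)(C)S(=O)(=O)[N:6]=[S@@:5](C)[CH2:4][CH3:2]>>[CH2:2]=[CH2:4].CC(C)(C)S(=O)(=O)[NH:6][S:5]C`. Read the left side slowly. S5 carries a methyl group, a double bond to N6 and an ethyl chain, and the chain is attached through C4. The next carbon, C2, bears H2 among its hydrogens. N6 carries a sulfonyl group with a tert-butyl group on it. The right side has two molecules. In one, C2 and C4 stand alone as ethylene. In the other, N6 holds the former H2 and stays bonded to S5, which keeps its methyl group. So H2-C2 breaks, H2-N6 forms, C4-S5 breaks, S5-N6 drops to a single bond, and C2-C4 rises to a double bond. As drawn, from left to right, this step is a syn elimination of a sulfilimine over five centres, the nitrogen taking the beta hydrogen, giving an alkene and a sulfenamide.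

From these structures one would expect N6 to serve as an internal base toward H2. The forecaster reasoned that the sulfonyl group would lower the basicity of N6 somewhat. The forecaster judged that the lone pair on N6 would still be well placed to pick up H2. It argued that ethylene would bring no conjugating substituent to help. The forecaster inferred one figure for the barrier from these points. It reasoned that the transfer of H2 and the cleavage of C4-S5 should run roughly in step. It pictured C4-S5 stretched well beyond a normal length and still unsevered. H2 should sit about midway between C2 and N6. The forecaster inferred a figure for H2-C2 and one for C4-S5 from this picture. The forecaster concluded that the transition state should be central, with both partial bonds about midway.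

Now to the calculation. To talk about energies we fix the terms: the level is ωB97M-V/def2-TZVP//B3LYP-D3(BJ)/def2-SVP in the gas phase, the energies are given in electronic energy and a barrier is counted from the minimum at the reactant end of the path, unless something else is named. Computed over the whole step, there is a reaction energy of 0.9 kcal/mol at ωB97M-V/def2-TZVP//B3LYP-D3(BJ)/def2-SVP in the gas phase, in electronic energy, between the minima at the two ends of the path. Now for the height of the climb. With the saddle point and the minima on both sides kept as optimised at B3LYP-D3(BJ)/def2-SVP, the barrier in electronic energy above the minimum at the reactant end of the path in the gas phase comes to 25.2 kcal/mol at B3LYP-D3(BJ)/def2-SVP, 27.3 kcal/mol at B3LYP-D3(BJ)/6-31G(d), 28.6 kcal/mol at B3LYP-D3(BJ)/def2-TZVP, 29.5 kcal/mol at ωB97X-D/def2-SVP and 34.3 kcal/mol at ωB97M-V/def2-TZVP. The blind forecast of 29.0 kcal/mol for the barrier in electronic energy above the minimum at the reactant end of the path at ωB97M-V/def2-TZVP//B3LYP-D3(BJ)/def2-SVP in the gas phase proved 5.3 kcal/mol too low.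

The saddle point itself carries a single imaginary frequency of 735i cm-1. Of the stretching of the three forming and breaking bonds in the imaginary mode, H2-N6 makes up 58%, and of the stretching of the three forming and breaking bonds in the imaginary mode, C4-S5 makes up 2%.

Take H2 and its old partner: the optimised structures have an H2-C2 distance of 1.10 Å at the reactant end of the path and an H2-C2 distance of 1.28 Å at the transition state. The forecast of 1.35 Å for H2-C2 proved 0.07 Å too long, which counts as a hit. The hydrogen's new partner comes next, with an H2-N6 distance of 1.43 Å and an H2-N6 distance of 1.02 Å at the product end of the path. Then comes the bond to sulfur, with a C4-S5 distance of 1.86 Å at the reactant end of the path and a C4-S5 distance of 2.41 Å at the transition state. As to this carbon-sulfur stretch, the forecast of 2.30 Å for C4-S5 proved 0.11 Å too short, which counts as a hit.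

For the electrons we need one more convention: the bond orders are of Wiberg's kind, in the IAO basis and the charges are IAO charges, at B3LYP-D3(BJ)/def2-SVP. Among the charges stand S5 with a charge of 0.87 e at the reactant end of the path and S5 with a charge of 0.53 e at the transition state. Beside them stand N6 with a charge of -0.97 e at the reactant end of the path and N6 with a charge of -0.84 e at the transition state. Of the bonds in play, the calculation counts H2-C2 with a bond order of 0.55, C4-S5 with a bond order of 0.44 and H2-N6 with a bond order of 0.34. Alongside these stands C2-C4 with a bond order of 1.37.

How far has each bond come? Along the path the bonds change in one stage. H2-C2 has made 42% of its change in bond order at the transition state, and H2-N6 has made 40% of its change in bond order. H2-C2 and H2-N6 are about equally far along at the transition state. C4-S5 has made 49% of its change in bond order at the transition state. The three forming and breaking bonds have made 44% of their change in bond order on average. On the place of the saddle along the path, the blind forecast that the transition state would be central holds: the transition state is central.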